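Look at this drawing the way the forecaster did: `CC(C)(C)[C:4]1=[CH:9][C@H:10]2[C:1](=O)[O:11][C@@H:5]1[C:2](C(F)(F)F)=[CH:6]2>>O=[C:1]=[O:11].CC(C)(C)[c:4]1[cH:5][c:2](C(F)(F)F)[cH:6][cH:10][cH:9]1`. The forecaster thought at once of a bridge that would leave. As drawn, from left to right, this step is a retro-Diels-Alder loss of carbon dioxide from the bicyclic adduct of a 2-pyrone and an alkyne.

Read the labels with me. What do you have? A six-membered carbon ring runs through C4, C9, C10, C6, C2 and C5, with C9-C4 and C6-C2 drawn double. The tert-butyl group stands on C4 and the trifluoromethyl group on C2. The bridge has two atoms: the carbonyl carbon C1, joined to C10, and the oxygen O11, joined to C5. What must happen? Two bonds break, C10-C1 and C5-O11. The bridge leaves as carbon dioxide, and the six ring carbons end as a benzene ring that carries both groups.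

Now follow the forecaster's reasoning, since you have only the structures too. The forecaster reasoned that a benzene ring and carbon dioxide should be very stable products. It concluded that the transition state should therefore come early. With an early transition state, both breaking bonds would be stretched only moderately. The forecaster judged that this gain should hold the barrier down. It also reasoned that the bicyclic frame would need its bonds stretched before the new ring could pay anything back, so some cost should remain. The carbon-oxygen separation was expected to come out slightly shorter than the carbon-carbon one.

Time to open the calculation. The level is ωB97M-V/def2-TZVP//B3LYP-D3(BJ)/def2-SVP in the gas phase and the energies are given in electronic energy, unless something else is named; a barrier is counted from the reactant at its lowest located minimum. How much does the whole step release? The calculation gives a reaction energy of -40.8 kcal/mol in electronic energy between the separate, relaxed molecules of the two sides at ωB97M-V/def2-TZVP//B3LYP-D3(BJ)/def2-SVP in the gas phase. And how high is the pass on the way there? You are looking at a 21.0 kcal/mol barrier in electronic energy above the reactant at its lowest located minimum at ωB97M-V/def2-TZVP//B3LYP-D3(BJ)/def2-SVP in the gas phase. The blind forecast of 27.0 kcal/mol for the barrier in electronic energy above the reactant at its lowest located minimum at ωB97M-V/def2-TZVP//B3LYP-D3(BJ)/def2-SVP in the gas phase came out 6.0 kcal/mol too high.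

Turn to the geometry, taking the carbon-carbon bond of the bridge. You start from C10-C1 at 1.55 Å at the reactant end of the path. The optimised saddle point has C10-C1 at 1.77 Å at the transition state. The forecast of 2.22 Å for C10-C1 came out 0.45 Å too long.

What about the carbon-oxygen bond? Its starting point is C5-O11 at 1.46 Å at the reactant end of the path. In the computed saddle point you find C5-O11 at 1.92 Å at the transition state. The forecast of 2.12 Å for C5-O11 came out 0.20 Å too long. The guess that the carbon-oxygen separation would be slightly shorter than the carbon-carbon one does not hold: at this saddle point it is the longer.

Lengths are one measure, and bond orders are another. The bond orders are of Wiberg's kind, in the IAO basis and the charges are IAO charges, at B3LYP-D3(BJ)/def2-SVP. The bond order of C10-C1 at the transition state, 0.62, is larger than that of C5-O11, 0.45. Now look around the ring at the saddle point, where the bonds drawn double in the reactant show C6-C2 with a bond order of 1.64 at the transition state and C9-C4 with a bond order of 1.68. At C10 you read C10-C6 with a bond order of 1.12 and C10-C9 with a bond order of 1.10. At C5 you read C2-C5 with a bond order of 1.15 and C5-C4 with a bond order of 1.15. The departing bridge has O11-C1 with a bond order of 1.41.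

How far have the two breaking bonds come? C10-C1 has made 31% of its change in bond order, and C5-O11 has made 50% of its change in bond order. On average the two breaking bonds stand at 40% of their change in bond order. At the transition state, C5-O11 is further along than C10-C1. Along the path the bonds change in one stage.

So what kind of saddle point is this? The blind forecast that the transition state would be early does not hold: this is a central transition state.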